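The question asks what this step does to its two molecules and what the calculation then gives for it. The step as drawn is `C=C/[CH:2]=[N+:1](/C)[O-:9].FC(F)(F)OC[C:7]#[CH:3]>>C=C[C@@H:2]1[N:1](C)[O:9][C:7](COC(F)(F)F)=[CH:3]1`. In `C=C/[CH:2]=[N+:1](/C)[O-:9]`, C2 carries one hydrogen and a vinyl group and is double-bonded to N1; N1 carries a methyl group and O9, with a formal positive charge on N1 and a formal negative charge on O9. In `FC(F)(F)OC[C:7]#[CH:3]`, C3 is the alkyne end with one hydrogen, and C7 carries a methylene group whose oxygen bears the trifluoromethyl group. As drawn, from left to right, this step is a 1,3-dipolar cycloaddition of a nitrone to an alkyne. The product `C=C[C@@H:2]1[N:1](C)[O:9][C:7](COC(F)(F)F)=[CH:3]1` is a single molecule with a five-membered ring of C2, C3, C7, O9 and N1. Two new bonds stand on the product side: C2-C3 forms between the vinyl-bearing carbon and the alkyne end, and O9-C7 forms between the oxygen and the methylene-bearing alkyne carbon. No bond breaks as drawn. C2-N1 drops to a single bond. C3-C7, drawn triple in the alkyne, is drawn double in the ring. The formal charges on N1 and O9 are gone from the product. C2 is a stereocentre there, drawn with one configuration. By reaction energy is meant the difference between the separate, relaxed molecules of the two sides; one set of geometries, optimised at B3LYP-D3(BJ)/def2-SVP, serves both levels; the comparison is of electronic energies in the gas phase. At B3LYP/def2-SVP this step's reaction energy is -38.5 kcal/mol; at B3LYP-D3(BJ)/def2-SVP it is -45.4 kcal/mol; the shift is -6.9 kcal/mol. Over 416 counted steps of this class, the median shift is -6.9 kcal/mol and eight of ten fall between -8.7 kcal/mol and -5.4 kcal/mol; among those counted, this step lies inside that span. For a further step of this class, the reaction energy at B3LYP-D3(BJ)/def2-SVP is estimated as the one at B3LYP/def2-SVP less 6.9 kcal/mol; 1.8 kcal/mol is the margin, that span's farthest reach from its median; the margin is on the shift between the two levels alone, not on how accurate either level is. On this step -38.5 kcal/mol less 6.9 kcal/mol gives -45.4 kcal/mol, which is the value computed at B3LYP-D3(BJ)/def2-SVP to the tenth.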